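Look at the groups around the reacting atoms in `COCC[CH2:7][C:2](C)(C)[S@:4](C)=[O:6]>>COCC[CH:7]=[C:2](C)C.C[S:4][OH:6]`. As drawn, from left to right, this step is a sulfoxide syn elimination. What is the reactant? It is a sulfoxide on a tertiary carbon: C2 carries two methyl groups, S4 and C7. S4 is a stereocentre, and besides C2 it bears a methyl group and O6, which is drawn with a double bond to sulfur. And what sits on C7? You find two hydrogens, one of them H7, plus a chain of two methylene groups that ends in a methoxy group. Which bonds change? The C2-S4 bond breaks, and the H7-C7 bond breaks too. A new H7-O6 bond forms. The C7-C2 bond rises to a double bond. You now have two molecules. One is the alkene `COCC[CH:7]=[C:2](C)C`, where C7 bears a single hydrogen beside the chain. The other is `C[S:4][OH:6]`, where O6 is a hydroxyl oxygen singly bonded to S4. Counted from the reactant at its lowest located minimum: electronic energies, gas phase, geometries from B3LYP-D3(BJ)/def2-SVP throughout. 24.0 kcal/mol at B3LYP-D3(BJ)/def2-SVP, 29.4 kcal/mol at B3LYP-D3(BJ)/def2-TZVP: this step's barrier moves by +5.4 kcal/mol between the two. In its class 121 steps are computed alike, median move +6.1 kcal/mol; eight of ten are found in the span from +5.0 kcal/mol to +7.2 kcal/mol: this step lies inside that span. The B3LYP-D3(BJ)/def2-TZVP barrier of a next step computed alike is estimated from its B3LYP-D3(BJ)/def2-SVP barrier by adding the class's median, and 1.1 kcal/mol is the allowance: the sum lay that near in eight of ten or more of the steps counted. With nothing added this step's barriers at B3LYP-D3(BJ)/def2-SVP and at B3LYP-D3(BJ)/def2-TZVP lie 5.4 kcal/mol apart; counting the median in, the sum is 30.1 kcal/mol, the distance 0.7 kcal/mol: within the allowance. This step is not among the 121 steps counted.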